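`CO[B:2](OC)[CH2:6]/[CH:8]=[CH:1]/C.C[CH:4]=[O:9]`

Groups first. Boron B2 carries two methoxy groups and the methylene carbon C6; C6 is bonded to C8, C8 is double-bonded to C1, and C1 bears a methyl group and a hydrogen. The aldehyde has a methyl group and a hydrogen on its carbonyl carbon C4, with O9 double-bonded to C4. Whole step as drawn: `CO[B:2](OC)[CH2:6]/[CH:8]=[CH:1]/C.C[CH:4]=[O:9]>>CO[B:2](OC)[O:9][C@H:4](C)[C@@H:1](C)[CH:8]=[CH2:6]`. As drawn, from left to right, this step is an allylboration of an aldehyde.

Two bonds form and one breaks: C1-C4 forms, joining the methyl-bearing alkene carbon to the carbonyl carbon; B2-O9 forms; C6-B2 breaks. C8-C6 rises to a double bond, C1-C8 drops to a single bond, and O9-C4 drops to a single bond. In the product `[CH2:6]=[CH:8][C@H:1](C)[C@@H:4](C)[O:9][B:2](OC)OC`, B2 has three oxygens on it: O9 and the two methoxy oxygens. C6 is the terminal methylene of a vinyl group on C1. C1 and C4 are neighbouring stereocentres, each with a methyl group and a hydrogen; C4 also holds O9.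

The zero of every barrier is the separated molecules; every barrier here is an electronic energy at B3LYP-D3(BJ)/def2-SVP; nothing was optimised in a solvent model: the gas-phase geometries are kept, and the energy in such a model is computed on them as they are. This step's barrier is 7.3 kcal/mol in the gas phase and 7.8 kcal/mol in a conductor-like polarizable continuum model of toluene, a shift of +0.5 kcal/mol with the change of medium. With 56 steps of this class counted, the shifts centre on a median of +0.7 kcal/mol, with eight of ten inside +0.4 kcal/mol to +1.3 kcal/mol; this step belongs to those counted and lies within that span. When a further step of the class is taken up, the class's rule gives that step's barrier in the conductor-like model of toluene as the one in the gas phase plus 0.7 kcal/mol; the margin on that is 0.6 kcal/mol, the span's greatest distance from the median; what the margin covers is the shift's spread among the counted steps, not a model's error; with 0.6 kcal/mol of margin on 0.7 kcal/mol, eight cases of ten share the sign of the shift, while its size runs from +0.4 kcal/mol to +1.3 kcal/mol. Carried out on this step, the rule gives 7.3 kcal/mol plus 0.7 kcal/mol, that is 8.0 kcal/mol; the barrier computed in the conductor-like model of toluene is 7.8 kcal/mol; the two lie 0.2 kcal/mol apart, inside the margin; without the 0.7 kcal/mol of the rule the gap is 0.5 kcal/mol. The transition state computed for this step is a boat.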